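In `COC(=O)[C:5]1=[CH:4][C@@H:9]2[C:3](=O)[O:1][C@H:8]1[C:11](OC)=[CH:6]2>>COC(=O)[c:5]1[cH:4][cH:9][cH:6][c:11](OC)[cH:8]1.O=[C:3]=[O:1]`, C8 is bonded to C5, which carries a methyl ester group, and to C11, which carries a methoxy group. C9, the other reacting bridgehead carbon, is bonded to the carbonyl carbon C3.

The step drawn here, read from left to right, is a retro-Diels-Alder loss of carbon dioxide from the bicyclic adduct of a 2-pyrone and an alkyne.

What is the molecule on the left? It is a bicyclic lactone with C8 and C9 as its bridgeheads. Three bridges of two atoms each link them: C4 and C5, joined by a double bond; C6 and C11, also joined by a double bond; and C3 and O1, the lactone unit. C4, C6, C8 and C9 each carry one hydrogen.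

What stands on the right? There are two separate molecules. One is `COC(=O)[c:5]1[cH:4][cH:9][cH:6][c:11](OC)[cH:8]1`, a benzene ring with a methyl ester group and a methoxy group, and its ring runs through C5, C4, C9, C6, C11 and C8 in turn. The other is carbon dioxide, `O=[C:3]=[O:1]`, built from C3, O1 and the carbonyl oxygen of the lactone.

Which bonds are new, and which are gone? No pair of atoms that stands apart in the adduct is bonded in the products. Two bonds break: C9-C3 and C8-O1. O1-C3 rises to a double bond. C9-C4, C9-C6, C5-C8 and C8-C11 gain double-bond character. C4-C5 and C6-C11, double in the adduct, are ring bonds of the benzene ring on the right.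

The geometries come from B3LYP-D3(BJ)/def2-SVP and stay the same at both levels; electronic energies in the gas phase are used throughout; by reaction energy is meant the difference between the separate, relaxed molecules of the two sides.

This step's reaction energy reads -45.6 kcal/mol at M06-2X/def2-TZVP and -42.9 kcal/mol at ωB97M-V/def2-TZVP: a shift of +2.7 kcal/mol.

For this class (367 counted steps), shifts run from +2.4 kcal/mol to +3.2 kcal/mol in eight cases of ten, with a median of +2.7 kcal/mol; this step is among those counted and lies inside that span.

For a further step in this class, the estimate of the reaction energy at ωB97M-V/def2-TZVP is the value at M06-2X/def2-TZVP plus 2.7 kcal/mol; the margin is 0.5 kcal/mol (how far the span above reaches from its median); what the margin covers is the shift's spread among the counted steps, not the error of either level.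

On this step -45.6 kcal/mol plus 2.7 kcal/mol gives -42.9 kcal/mol, which is the value computed at ωB97M-V/def2-TZVP to the tenth.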